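`Fc1c(F)c(F)c([C:1]#[N+:3][CH-:2][C:6]2=[C:9]([CH3:4])CCC2)c(F)c1F>>Fc1c(F)c(F)c(/[CH:1]=[N:3]/[CH:2]=[C:6]2/CCC[C:9]2=[CH2:4])c(F)c1F`

`Clc1ccc([C:1]#[N+:3][CH-:2][C:6]2=[C:9]([CH3:4])CCC2)cc1>>Clc1ccc(/[CH:1]=[N:3]/[CH:2]=[C:6]2/CCC[C:9]2=[CH2:4])cc1`

One class holds both reactions shown: taken from left to right as drawn, either one is a [1,6] shift of hydrogen from a methyl group, cis to the dipole on the far carbon of the vinyl group, to the nitrile carbon of a C-vinyl nitrile ylide, giving a 2-azatriene.

Both reactions share one skeleton: a five-membered carbon ring with a nitrile ylide chain on one ring carbon and a methyl group on the ring carbon next to it. In the pentafluorophenyl member and the 4-chlorophenyl member alike, the left-hand side is that ylide, with a positive formal charge on N3 and a negative formal charge on C2. There C6 and C9 are the doubly bonded ring carbons, and C4 is the methyl carbon, with H4 as one of its three hydrogens. The right-hand side of each reaction is a neutral azatriene. The bond H4-C1 forms and the bond H4-C4 breaks. C4-C9 rises to a double bond, leaving C4 as a methylene end on the ring. C6-C2 also rises to a double bond, and C9-C6 drops to a single bond. The triple bond from C1 to N3 on the left is a double bond on the right, and both formal charges are gone. The one group that is changed is the aryl group on C1: pentafluorophenyl in the one member, 4-chlorophenyl in the other. On each side of each reaction this group is bonded directly to C1, an atom whose bonds change. Its halogen atoms stand on the aryl ring, at a remove from C1.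

The four numbers rest on the structures optimised at B3LYP-D3(BJ)/def2-SVP, on which the harmonic frequencies are computed at the same level; lower means more negative or less positive, and a lower member is named only where the two differ by more than 1.0 kcal/mol; one definition serves both members: right-hand side less left-hand side, taken between the reactant and the product, each at its lowest located minimum; the reaction energies compared come from the single level B3LYP-D3(BJ)/def2-SVP, for the gas phase; the zero-point-corrected energy of a molecule is its electronic energy together with what its harmonic vibrations hold at absolute zero. The pentafluorophenyl member has a reaction energy of -20.9 kcal/mol in electronic energy, the 4-chlorophenyl member one of -22.2 kcal/mol; the difference comes to 1.3 kcal/mol, and the lower value belongs to the 4-chlorophenyl member. For the reaction energy in the zero-point-corrected energy the calculation returns -20.1 kcal/mol for the pentafluorophenyl member and -21.2 kcal/mol for the 4-chlorophenyl member; the difference comes to 1.1 kcal/mol, and the lower value belongs to the 4-chlorophenyl member. The difference, the 4-chlorophenyl member's reaction energy less the pentafluorophenyl member's, is what a formal exchange would cost or give: the 4-chlorophenyl member's reaction forwards together with the pentafluorophenyl member's backwards. The pentafluorophenyl member's reaction energy shifts by +0.8 kcal/mol between electronic energy and the zero-point-corrected energy; the 4-chlorophenyl member's shifts by +1.0 kcal/mol; the difference was -1.3 kcal/mol and becomes -1.1 kcal/mol: a change of 0.2 kcal/mol. The count for this class covers 123 pairs built from 113 reactions: by size, reaction energies shift by 1.0 kcal/mol in the median and differences change by 0.2 kcal/mol; eight in ten differences change by no more than 0.3 kcal/mol; of 88 pairs with a lower member in electronic energy, that member is still the lower in the zero-point-corrected energy in 85, the other one in none, and the call is too close in 3; this pair is one of the pairs counted for the class. On a further pair from this class, carry the difference in electronic energy over unchanged; eight times out of ten the difference in the zero-point-corrected energy lies within 0.3 kcal/mol of that; of the 88 ranked pairs the ranking survives in 85; for a single reaction energy the median shift is 1.0 kcal/mol: at least twice a difference's 0.2 kcal/mol; the accuracy of the harmonic treatment is not what these counts test. Carried over unchanged, this pair's difference would be off by 0.2 kcal/mol, within the 0.3 kcal/mol allowed; and the 4-chlorophenyl member keeps the lower reaction energy from electronic energy to the zero-point-corrected energy.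

How often such an estimate holds was counted on some computed cases of the class; for further cases it may hold less often.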